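`COC(=O)c1ccc([S@@:3](=[O:7])[S:9][CH3:4])cc1`

Take the bonds to be made and broken, H4-O7, H4-C4 and S9-S3, and find them in the reaction as drawn: `COC(=O)c1ccc([S@@:3](=[O:7])[S:9][CH3:4])cc1>>COC(=O)c1ccc([S:3][OH:7])cc1.[S:9]=[CH2:4]`. The step drawn here, read from left to right, is a syn elimination of a thiosulfinate over five centres, giving a thiocarbonyl compound and a sulfenic acid.

What is the reactant? It is a benzene ring with two groups at opposite ring positions: a methyl ester on one, and the sulfur S3 on the other. What does S3 bear? It carries the ring carbon, a double bond to the oxygen O7 and a single bond to the second sulfur S9, and the drawing gives it a defined configuration. S9 in turn carries the methyl carbon C4, and H4 is one of the three hydrogens on C4. What happens to the bonds you picked out? H4-C4 breaks at the methyl group, and H4-O7 forms at the oxygen on S3. S9-S3 breaks between the two sulfurs, which parts the molecule in two. C4-S9 rises to a double bond. What is new in the products? O7 now bears the former H4 and a single bond to S3, and the small molecule is S9 doubly bonded to C4, which bears two hydrogens.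

In the steps of this class one molecule passes through the saddle point; either barrier is a height above the reactant at its lowest located minimum; energies, harmonic frequencies and geometries are from B3LYP-D3(BJ)/def2-SVP, gas phase. No vibration is ever at rest; what all of them keep at absolute zero is the zero-point energy, and its change enters the barrier. This step's barrier goes from 17.9 kcal/mol in electronic energy to 14.5 kcal/mol with zero-point energy: by -3.4 kcal/mol. Four in five corrections among 96 counted steps of this class fall between -3.9 kcal/mol and -3.3 kcal/mol; the median is -3.5 kcal/mol; the step told here lies inside that range. With only the electronic barrier of a further step in hand: take off 3.5 kcal/mol, keep 0.4 kcal/mol as margin; at least four of five counted steps lay inside. Here: 17.9 kcal/mol less 3.5 kcal/mol leaves 14.4 kcal/mol, against 14.5 kcal/mol computed: 0.1 kcal/mol apart, inside the margin. The def2-SVP basis is too small for the bonds of oxidised sulfur. This step's electronic barrier is better taken from ωB97M-V/def2-TZVP, which on the same geometries gives 29.6 kcal/mol.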